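The bonds that have to be made and broken between the labelled atoms are read from the reaction as drawn: `COC(=O)[c:9]1[n:3][n:8][cH:6][n:10][n:7]1.C[C:5]#[C:1]C=O>>COC(=O)[C@@:9]12[N:3]=[N:8][C@@H:6]([N:10]=[N:7]1)[C:1](C=O)=[C:5]2C`. The step drawn here, read from left to right, is a Diels-Alder reaction of an azine with an alkyne. The azine is a six-membered ring of four nitrogen atoms and two carbon atoms, with the ring sequence C9, N3, N8, C6, N10, N7. Two nitrogen atoms lie between C9 and C6 on each path round this ring. C9 carries a methyl ester group, attached through its carbonyl carbon, and C6 carries a hydrogen atom. The alkyne is a chain of four carbon atoms whose triple bond is C5-C1; C5 carries a methyl group and C1 carries a formyl group. The product is a single bicyclic molecule in which C9 and C6 are the bridgehead atoms. Two bonds form, C9-C5 and C6-C1, and they tie the ester-bearing carbon to the methyl-bearing alkyne carbon and the ring carbon with its hydrogen to the formyl-bearing alkyne carbon. No pair of atoms bonded in the reactants comes apart. Three bridges of two atoms each now link C9 and C6: N3 and N8, N7 and N10, C5 and C1. Any two of these bridges form a six-membered ring with the bridgeheads. In the former azine ring, C9-N3, C9-N7, C6-N8 and C6-N10 each drop to a single bond, while N3-N8 and N7-N10 each rise to a double bond. C5-C1 changes from a triple bond to a double bond. The comparison is of electronic energies in the gas phase; one set of geometries, optimised at B3LYP-D3(BJ)/def2-SVP, serves both levels; a reaction energy is the difference between the separate, relaxed molecules of the two sides. From B3LYP-D3(BJ)/def2-SVP to B3LYP-D3(BJ)/def2-TZVP this step's reaction energy goes from -46.3 kcal/mol to -40.6 kcal/mol; that is a shift of +5.7 kcal/mol. Among the 182 steps counted for this class, the median shift is +5.2 kcal/mol and eight of ten fall between +4.1 kcal/mol and +6.1 kcal/mol; this step is among those counted and lies inside that span. For a further step in this class, the estimate of the reaction energy at B3LYP-D3(BJ)/def2-TZVP is the value at B3LYP-D3(BJ)/def2-SVP plus 5.2 kcal/mol, allowing 1.1 kcal/mol, as far as that span reaches from the median; what the margin covers is the shift's spread among the counted steps, not the error of either level. On this step: -46.3 kcal/mol plus 5.2 kcal/mol gives -41.1 kcal/mol; the value computed at B3LYP-D3(BJ)/def2-TZVP is -40.6 kcal/mol, a gap of 0.5 kcal/mol, inside the margin; taken over unchanged, the value at B3LYP-D3(BJ)/def2-SVP would lie 5.7 kcal/mol from the one at B3LYP-D3(BJ)/def2-TZVP.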